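`[F:7][C:9][F:8].COc1ccccc1C(C)(C)[C:4]#[CH:5]>>COc1ccccc1C(C)(C)[C:4]1=[CH:5][C:9]1([F:7])[F:8]`

`[F:7][C:9][F:8].CC(C)(c1ccccc1F)[C:4]#[CH:5]>>CC(C)(c1ccccc1F)[C:4]1=[CH:5][C:9]1([F:7])[F:8]`

The pair shown is made of two reactions of a single class: from left to right as drawn, an addition of a singlet carbene to an alkyne (a cyclopropene forms) each time.

One swap separates the two: the benzene ring carries a methoxy group in the 2-methoxyphenyl member and a fluorine atom in the 2-fluorophenyl member, at the ring position next to the ring carbon that holds the side chain. Left-hand side, each member: two separate molecules. One is the carbene, C9 with F7 and F8 on it. The other is a terminal alkyne, with C5 as the end carbon bearing its hydrogen, and C4 joined to a quaternary carbon that holds two methyl groups and the aryl ring. Right-hand side, each member: one molecule, a cyclopropene whose three ring atoms are C4, C5 and C9. New in it are C9-C5 and C9-C4, so two bonds form. No pair of atoms bonded on the left-hand side comes apart. C5-C4 is drawn as a triple bond on the left-hand side and as a double bond in the ring on the right-hand side. Now the place of the swapped group. Counting out from C4 on the left-hand side, the path runs through the quaternary carbon, the ring carbon bonded to it, and the ring carbon holding the group: three carbons between C4 and the group. The right-hand side has that same count, and on both sides the group stands on no reacting atom and next to none.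

The level B3LYP-D3(BJ)/def2-SVP and electronic energy are common to the four reaction energies; both reaction energies are defined alike: the difference between the separate, relaxed molecules of the two sides, with the left-hand side subtracted; reactants and products keep their gas-phase structures, and the solvent model is applied to these in a single-point calculation; lower means more negative or less positive, and a lower member is named only where the two differ by more than 1.0 kcal/mol.

The 2-methoxyphenyl member has a reaction energy of -60.1 kcal/mol in the gas phase, the 2-fluorophenyl member one of -57.2 kcal/mol; the two differ by 2.9 kcal/mol, with the 2-methoxyphenyl member the lower.

Taken in a conductor-like polarizable continuum model of acetonitrile, the reaction energy is -59.8 kcal/mol in the 2-methoxyphenyl member's case and -58.1 kcal/mol in the 2-fluorophenyl member's; the 2-methoxyphenyl member's reaction energy is the lower of the two, by 1.7 kcal/mol.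

The 2-fluorophenyl member's reaction energy less the 2-methoxyphenyl member's equals the energy of an exchange on paper, in which the 2-fluorophenyl member's reaction runs forwards and the 2-methoxyphenyl member's backwards.

The shifts from the gas phase to the conductor-like model of acetonitrile are +0.3 kcal/mol (the 2-methoxyphenyl member) and -0.9 kcal/mol (the 2-fluorophenyl member); the difference between the two changes by 1.2 kcal/mol, from +2.9 kcal/mol to +1.7 kcal/mol.

For 177 pairs from 135 reactions of the class, 0.3 kcal/mol is the median size of a difference's change, 0.4 kcal/mol that of a reaction energy's shift; in eight pairs out of ten the change is 0.7 kcal/mol or less; a lower member is named in the gas phase in 79 pairs; in the conductor-like model of acetonitrile that member stays lower in 67, gives way in none, and the call is too close in 12; this pair was itself counted.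

In the case of one more pair from this class, carry the difference in the gas phase over unchanged; eight times out of ten the difference in the conductor-like model of acetonitrile lies within 0.7 kcal/mol of that; of the 79 ranked pairs the ranking survives in 67; single reaction energies are shifted more, but less than twice as much: 0.4 kcal/mol against 0.3 kcal/mol in the median; the accuracy of the continuum model is not what these counts test.

The rule, applied to this pair, misses by 1.2 kcal/mol, outside the 0.7 kcal/mol allowed; the 2-methoxyphenyl member stays the lower member, in the gas phase and in the conductor-like model of acetonitrile.

How often such an estimate holds was counted on some computed cases of the class; for further cases it may hold less often.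

On the same geometries the more reliable ωB97M-V/def2-TZVP gives gas-phase reaction energies of -52.7 kcal/mol for the 2-methoxyphenyl member and -50.6 kcal/mol for the 2-fluorophenyl member.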